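Start with what you can read off the drawing, `[cH:3]1[cH:5][cH:2][n:4][n:6][cH:9]1.COC(=O)[C:8](OC(C)=O)=[CH2:10]>>COC(=O)[C@@:8]1(OC(C)=O)[C@H:9]2[CH:3]=[CH:5][C@H:2]([N:4]=[N:6]2)[CH2:10]1`: C8 carries an ester group and an acetoxy group, while C10 is a bare methylene end. Now look at the other partner, `[cH:3]1[cH:5][cH:2][n:4][n:6][cH:9]1`. Its ring has six atoms, and two of them are neighbouring nitrogens. You find C2 bonded to N4 and C9 bonded to N6, and C3 and C5 join C9 to C2 by the other route round the ring.

The step drawn here, read from left to right, is a Diels-Alder reaction of an azine with an alkene.

Which bonds must change? Two new bonds form, C2-C10 and C9-C8. C10-C8 drops to a single bond, N4-N6 rises to a double bond, and C3-C5 rises to a double bond. In the product three bridges link C2 and C9: N4 and N6, C3 and C5, C10 and C8.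

What might you foresee from these structures alone? The forecaster reasoned that the ring would have to pucker and distort considerably, and it concluded that this distortion would set the size of the barrier. It reasoned that the acetoxy oxygen would push electron density onto C10 and make it the nucleophilic end. It judged that the unsubstituted C10 would be easier to reach than the fully substituted C8. C2-C10 should then form before C9-C8. The transition state should sit near the middle of the path. The forecaster reasoned that neither partner would stabilize charge strongly enough to halt the path after one bond, so it expected a single stage.

Now let us walk the path. Barriers are counted from the complex of the two partners; unless something else is named they are given in electronic energy, in the gas phase, at B3LYP-D3(BJ)/def2-SVP. Also, by bond order is meant the Wiberg bond order in the IAO basis. Keep your eye on C2-C10 and C9-C8: at 3% of the stretch of the path in which the bonds change the electronic energy at B3LYP-D3(BJ)/def2-SVP in the gas phase is 13.6 kcal/mol above the complex of the two partners, with C2-C10 at 2.54 Å (bond order 0.07), C9-C8 at 2.68 Å (0.04).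

Where along this stretch does the transition state lie? The transition state lies at 52% of the stretch of the path in which the bonds change. The blind forecast that the transition state would be central holds: the two forming bonds have made 44% of their change in bond order at the transition state, on average: by that measure (under 40% early, over 60% late) it is central; where it lies on the way, in per cent of the stretch, is another measure.

Do C2-C10 and C9-C8 change together or one after the other? C2-C10 reaches half of its change at 52% of the stretch of the path in which the bonds change, and C9-C8 reaches half of its change at 62% of that stretch. The blind forecast that C2-C10 would change before C9-C8 along the path has the numbers leaning in its favour: they put C2-C10 ahead, though not by enough on every measure for a firm call.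

How many stages does the path have? The forecast that the path would run in one stage holds: the path has a single stage.

And how high is the climb? With the larger basis of the second method you get a barrier in electronic energy above the complex of the two partners at ωB97M-V/def2-TZVP//B3LYP-D3(BJ)/def2-SVP in the gas phase that comes to 30.2 kcal/mol. The level of the geometry itself has a barrier in electronic energy above the complex of the two partners at B3LYP-D3(BJ)/def2-SVP in the gas phase that comes to 29.3 kcal/mol. The blind forecast of 27.0 kcal/mol for the barrier in electronic energy above the complex of the two partners at B3LYP-D3(BJ)/def2-SVP in the gas phase lies 2.3 kcal/mol under the calculated value.

Return to C2-C10 and C9-C8 on the far side of the summit: at 97% of the stretch of the path in which the bonds change the electronic energy at B3LYP-D3(BJ)/def2-SVP in the gas phase is 6.6 kcal/mol above the complex of the two partners, with C2-C10 at 1.59 Å (bond order 0.93), C9-C8 at 1.74 Å (0.83). The point at 97% of that stretch is not the path's end: its energy stands 8.0 kcal/mol above the minimum at the product end of the path. The step has a reaction energy of -1.4 kcal/mol in electronic energy between the minima at the two ends of the path at B3LYP-D3(BJ)/def2-SVP in the gas phase. For steps of this kind the more reliable ωB97M-V/def2-TZVP puts the reaction energy about 6 kcal/mol lower than B3LYP-D3(BJ)/def2-SVP does, which would make it about -7 kcal/mol for this step.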